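A methyl group and a para-nitrophenyl group sit on neighbouring ring carbons of the reactant in the step `C[C:7]1=[C:5](c2ccc([N+](=O)[O-])cc2)[CH2:8][CH:11]=[CH:4][CH2:9]1>>C[c:7]1[c:5](-c2ccc([N+](=O)[O-])cc2)[cH:8][cH:11][cH:4][cH:9]1.[H][H]`. The step drawn here, read from left to right, is a loss of dihydrogen from a cyclohexa-1,4-diene to an arene.

Which carbons carry the hydrogens that leave? The six-membered ring of `C[C:7]1=[C:5](c2ccc([N+](=O)[O-])cc2)[CH2:8][CH:11]=[CH:4][CH2:9]1` runs C7, C5, C8, C11, C4, C9 and back to C7. C8 and C9 are its two methylene carbons, and they stand across the ring from one another. C8 bears H8 and is bonded to C5, the carbon with the para-nitrophenyl group. C9 bears H9 and is bonded to C7, the carbon with the methyl group. Each methylene carbon carries two hydrogens and no other substituent.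

Where are the double bonds of the reactant? C5-C7 is one, and its two carbons hold the two substituents. C4-C11 is the other, and each of its carbons bears one hydrogen. One methylene carbon stands between the two double bonds on each side of the ring. The nitro group sits on the phenyl ring at the position para to the link with C5, and that ring stays as drawn.

Which bonds to hydrogen change? H8-C8 breaks and C9-H9 breaks. H8-H9 is the one new bond, and it joins the two hydrogens from opposite sides of the six-membered ring.

What happens to the ring bonds? C8-C5, C8-C11, C7-C9 and C9-C4, single as drawn in the reactant, gain double-bond character. C5-C7 and C4-C11, double as drawn, become ring bonds of the arene.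

What is new in the product? `C[c:7]1[cH:9][cH:4][cH:11][cH:8][c:5]1-c1ccc([N+](=O)[O-])cc1` has a benzene ring, in which C8 and C9 now bear one hydrogen each, and `[H][H]` stands beside it.

B3LYP-D3(BJ)/def2-SVP, gas phase, for energies, geometries and harmonic frequencies alike; in this class one molecule passes through the saddle point, and both barriers count from the reactant at its lowest located minimum. Zero-point energy is what a molecule's vibrations keep at absolute zero; a barrier takes in its change from starting point to saddle point. A correction of -4.4 kcal/mol leads from 45.6 kcal/mol in electronic energy to 41.2 kcal/mol with zero-point energy. Over 74 counted reactions of the class: a median of -4.6 kcal/mol, -5.0 kcal/mol to -4.4 kcal/mol for four in five. Among these reactions a correction of -4.6 kcal/mol brought the electronic barrier to the one with zero-point energy, within a margin of 0.4 kcal/mol, in at least four cases in five. What the median correction gives here, 41.0 kcal/mol, misses the computed 41.2 kcal/mol by 0.2 kcal/mol: inside the margin.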